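`CS[C:1](=[S:3])[O:2][C@@:5]1(C2OCCO2)CC[CH2:7]1`

Six atoms form the ring in which the bonds change: S3, C1, O2, C5, C7 and H7. Take nothing on trust, then, and start with what the drawing itself commits to. The step runs `CS[C:1](=[S:3])[O:2][C@@:5]1(C2OCCO2)CC[CH2:7]1>>CS[C:1]([SH:3])=[O:2].C1COC([C:5]2=[CH:7]CC2)O1`. The step drawn here, read from left to right, is a Chugaev elimination.

C5 belongs to the four-membered ring. It carries O2 and also the five-membered ring with its two oxygens. C7 is the neighbour of C5 in the four-membered ring and carries H7. C1 holds the methylthio group, O2 and, by its double bond, S3. The drawing demands this much: H7-S3 forms, H7-C7 breaks and C5-O2 breaks. C7-C5 rises to a double bond, O2-C1 rises to a double bond, and C1-S3 drops to a single bond. So H7 ends up on S3, and the four-membered ring stays closed in both drawings. That is the bookkeeping of the two ends. Heights and sequence need a calculation.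

Its terms come first: unless the sentence names something else, read every energy as electronic energy at B3LYP-D3(BJ)/def2-SVP in the gas phase and every barrier as measured from the minimum at the reactant end of the path. One more term belongs here: by bond order is meant the Wiberg bond order in the IAO basis. The calculation finds that the path has a single stage.

Look at the three bonds H7-S3, H7-C7 and C5-O2: what lengths and bond orders do they have on the climb? 27% into the stretch of the path in which the bonds change, the electronic energy at B3LYP-D3(BJ)/def2-SVP in the gas phase stands at 26.0 kcal/mol above the minimum at the reactant end of the path; H7-S3 is 2.15 Å long (bond order 0.09), H7-C7 is 1.11 Å long (0.83), C5-O2 is 1.90 Å long (0.54).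

Where does the transition state lie? The transition state comes at 61% of the stretch of the path in which the bonds change. And what do the changes of the bonds themselves say of its place? Judged by how far the bond changes have come at the transition state, 49% on average (under 40% early, over 60% late), the transition state is central; the per cent of the stretch says where it lies on the way, which is another measure. What do H7-S3, H7-C7 and C5-O2 show at that saddle point? 61% into the stretch of the path in which the bonds change, the electronic energy at B3LYP-D3(BJ)/def2-SVP in the gas phase stands at 33.2 kcal/mol above the minimum at the reactant end of the path; H7-S3 is 1.83 Å long (bond order 0.31), H7-C7 is 1.23 Å long (0.60), C5-O2 is 2.27 Å long (0.18). Does C5-O2 stand further along there than each bond to H7? At the transition state, C5-O2 is further along than H7-S3, and C5-O2 is further along than H7-C7 at the transition state.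

How high is that barrier, and does a single level settle it? The calculation arrives at a barrier of 33.2 kcal/mol at B3LYP-D3(BJ)/def2-SVP in the gas phase, in electronic energy, above the minimum at the reactant end of the path. Beside it stands a barrier of 40.1 kcal/mol at ωB97M-V/def2-TZVP//B3LYP-D3(BJ)/def2-SVP in the gas phase, in electronic energy, above the minimum at the reactant end of the path.

Do the bonds change together or one after the other? Along the path C5-O2 changes before H7-C7, and along the path H7-S3 lags behind C5-O2. Where has each of the three reached half of its change? C5-O2 has made half of its change by 36% of the stretch of the path in which the bonds change; H7-C7 has made half of its change by 68% of that stretch; H7-S3 has made half of its change by 69% of that stretch.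

On the way down from the top, what do H7-S3 and H7-C7 show? 98% into the stretch of the path in which the bonds change, the electronic energy at B3LYP-D3(BJ)/def2-SVP in the gas phase stands at 20.2 kcal/mol above the minimum at the reactant end of the path; H7-S3 is 1.37 Å long (bond order 0.90), H7-C7 is 2.00 Å long (0.06), C5-O2 is 2.52 Å long (0.02). From the point at 98% of that stretch the energy has 12.8 kcal/mol yet to fall to the minimum at the product end of the path. The step as drawn has a reaction energy of 7.4 kcal/mol at B3LYP-D3(BJ)/def2-SVP in the gas phase, in electronic energy, between the minima at the two ends of the path.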